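A chain of aromatic rings makes up `Cc1c[c:4]([CH3:5])[c:10](-[c:1]2[cH:2]c(-c3ccc4c(c3C)ccc(c4)C(O)=O)cc[c:6]2[OH:3])[c:7]([CH3:9])c1`: a benzene ring carrying methyl groups, a central benzene ring carrying a hydroxy group, and a naphthalene unit of fused rings. Bonds join them in sequence, with C10-C1 between the methyl-bearing ring and the central ring, and a further bond between the central ring and the naphthalene unit. That further bond sits on the central ring opposite C6, with C2 lying between it and C1. On the methyl-bearing ring, C10 is flanked by C4 and C7, and another methyl group stands opposite C10. The naphthalene unit carries a methyl group beside its linking carbon and a carboxylic acid group on its outer ring. A neural network potential named OrbMol v2 supplied both energies and geometries. The moving part is C10-C1, and the naphthalene unit with its acid group lies away from it. The step is the passage of two linked aromatic rings through a common plane. The atoms flanking this bond are the ones to inspect. Around C10-C1, C6 bears a hydroxy group, C2 bears a hydrogen, C4 bears a methyl group and C7 bears a methyl group. Labels H5 and H9 mark hydrogens of those methyl groups, H2 is the hydrogen on C2, and O3 is the hydroxy oxygen. The drawing leaves several matters open. Which atoms pass each other as the rings go through the plane? What angle separates the ring planes at each stage? How tight do the contacts become, and does C10-C1 stretch? How large is the barrier, and does the end differ from the start? At the top of the barrier C4 faces C2 and C7 faces C6. At the top of the barrier the torsion angle C4-C10-C1-C6 comes to -179°. The angle between the two ring planes reads 5° at the top of the barrier, against about 75° in the starting form and about 80° in the final form. At the top of the barrier, where C4 meets C2, H5···H2 is down to 1.90 Å. At the top of the barrier, where C7 meets C6, H9···O3 is down to 2.29 Å. C10-C1 goes from 1.49 Å through 1.51 Å at the top of the barrier to 1.49 Å. The angle C4-C10-C1 keeps the value 120° from start to end. The potential approximates ωB97M-V in def2-TZVPD. The energies belong to the same stationary points. Numbers mean gas-phase electronic energy, counted from the first minimum, except where stated. The turn costs a 31.6 kcal/mol barrier in electronic energy. One starting conformer lies behind the barrier. The same passage takes 34.5 kcal/mol as the free energy of activation at 298 K (Grimme's treatment of low modes). The end minus the start is 0.1 kcal/mol in electronic energy, too little to call one the lower. In free energy at 298 K the end lies at 0.3 kcal/mol against the start. A turn in the opposite sense is equivalent in the drawing, as one ring is symmetric about the axis, and was not computed.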